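Both reactions bring the same alkyne, `[CH:2]#[C:4]B(OC)OC`, to a nitrile oxide, and both end in a ring that carries the dimethoxyboryl group on C4. The chloro member, with its atoms labelled, runs as `Cl[C:7]#[N+:9][O-:8].COB(OC)[C:4]#[CH:2]>>COB(OC)[c:4]1[c:7](Cl)[n:9][o:8][cH:2]1`. The methyl member, `C[C:7]#[N+:9][O-:8].COB(OC)[C:4]#[CH:2]>>COB(OC)[c:4]1[c:7](C)[n:9][o:8][cH:2]1`, has the same labels on the same atoms. Two bonds form in each, C7-C4 and O8-C2: C7 of the nitrile oxide bonds to C4 of the alkyne, and O8 bonds to C2. The one change is the group on C7, chlorine in `[O-:8][N+:9]#[C:7]Cl` and a methyl group in `C[C:7]#[N+:9][O-:8]`. That group stands directly on a reacting atom: C7 is one end of the new bond C7-C4. The other new bond, O8-C2, closes at the opposite end of the nitrile oxide.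

What does the exchange of this group do to the barrier? Does it reach C7-C4 alone, or O8-C2 as well? What charge does C7 carry at the transition state, and where does each reaction end?

Unless the sentence names something else, read every energy as electronic energy at ωB97M-V/def2-TZVP on geometries from B3LYP-D3(BJ)/def2-SVP in the gas phase and every barrier as measured from the separated molecules. From the methyl member to the chloro member the barrier in electronic energy above the separated molecules at ωB97M-V/def2-TZVP//B3LYP-D3(BJ)/def2-SVP in the gas phase goes down by 3.8 kcal/mol, from 11.9 kcal/mol to 8.1 kcal/mol.

Each transition state can now be examined bond by bond; the bond orders are of Wiberg's kind, in the IAO basis and the charges are IAO charges, at B3LYP-D3(BJ)/def2-SVP. In each member the reacting atoms form a ring of five atoms at the transition state, and the transition state is early in both members. The bond to ask about now is C7-C4, formed at the carbon that carries the varied group. How does it stand against O8-C2 in each member? C7-C4 and O8-C2 are about equally far along at the transition state of the chloro member, and at the transition state of the methyl member, O8-C2 and C7-C4 are about equally far along. Across the pair, the two members are about the same in the share of its change in bond order that C7-C4 has made, the share of its change in bond order that O8-C2 has made and the charge on C2, all at the transition state.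

The carbon bearing the group comes next, and for this atom the charge on C7 at the transition state of the methyl member, 0.06 e, is more positive than that at the transition state of the chloro member, -0.06 e. C4, the other end of the new bond, appears in the optimised structures as C4 with a charge of -0.20 e at the transition state of the methyl member and as C4 with a charge of -0.18 e at the transition state of the chloro member. The oxygen that bonds to C2 is computed as O8 with a charge of -0.31 e at the transition state of the methyl member and as O8 with a charge of -0.29 e at the transition state of the chloro member.

Where does each reaction end? The reaction energy in electronic energy between the separate, relaxed molecules of the two sides at ωB97M-V/def2-TZVP//B3LYP-D3(BJ)/def2-SVP in the gas phase for the methyl member, -80.8 kcal/mol, is higher than that for the chloro member, -91.3 kcal/mol.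

And the barriers on the geometries' own footing? The barrier in electronic energy above the separated molecules at B3LYP-D3(BJ)/def2-SVP in the gas phase for the methyl member, 8.3 kcal/mol, is higher than that for the chloro member, 3.4 kcal/mol.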